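Which bonds change in the reaction `Fc1cc(F)cc(-c2ccccc2[C:10]2=[CH:6][C:8](=[O:3])[C:9](=[O:1])[O:4]2)c1>>Fc1cc(F)cc(-c2ccccc2[C:10]([CH:6]=[C:8]=[O:3])=[O:4])c1.[C-:9]#[O+:1]`, and how high is its barrier?

C10 carries the aryl group: a phenyl ring whose ortho position bears another phenyl ring with two fluorine atoms. C10 is also bonded to the ring oxygen O4 and, through a double bond, to C6, the ring carbon with the one hydrogen. Next to C6 stands C8, a ketone carbon with its oxygen O3. Next to C8 stands C9, a carbonyl carbon with its oxygen O1, and C9 is bonded to O4 as well. The ring as drawn has five atoms, and its two carbonyl groups stand on adjacent carbons, the one at C9 being the carbonyl of a cyclic ester.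

The products say what has to happen. Carbon monoxide, `[C-:9]#[O+:1]`, contains C9 and O1 and nothing else, so C9 must part from both of its ring neighbours: O4-C9 breaks and C9-C8 breaks. These are the two bonds that break, and no new bond forms between atoms that were apart. With both ring bonds of C9 gone, the ring is open and the rest is the chain of `[O:3]=[C:8]=[CH:6][C:10](=[O:4])c1ccccc1-c1cc(F)cc(F)c1`. In that chain O4 stays on C10 and has no other neighbour, so O4-C10 rises to a double bond, and C10 is now a ketone carbon bearing the aryl group. C6-C10 drops to a single bond. C8-C6 rises to a double bond, and C8 is the carbon of a ketene, with double bonds to C6 and O3. C9-O1, drawn double in the reactant, is drawn triple in carbon monoxide. The aryl group and its fluorine atoms keep all their bonds as drawn. The height of the saddle point between the ring and the two products is what the question asks for.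

Energies are electronic, at B3LYP-D3(BJ)/def2-SVP; the barrier is counted from the minimum at the reactant end of the path; each number in a solvent rests on single points at the gas-phase geometries and is set against the gas phase; 0.5 kcal/mol or less counts as about the same. For this ring opening, the calculation finds a barrier of 27.7 kcal/mol in the gas phase. For acetonitrile, the conductor-like model raises the barrier by 3.3 kcal/mol; SMD raises it by 4.6 kcal/mol. For toluene, the conductor-like model raises the barrier by 1.8 kcal/mol; SMD raises it by 2.9 kcal/mol. Acetonitrile leaves the barrier 1.5 kcal/mol above where toluene leaves it, both in the conductor-like model. By charge is meant the IAO charge. The labelled atoms are C10, C6, C8, C9 and O4 of the ring and the carbonyl oxygens O3 and O1: O4-C9 and C9-C8 break, O4-C10 and C8-C6 rise to double bonds, C6-C10 drops to a single bond, C9-O1 is drawn triple in carbon monoxide, and O3-C8 is drawn double on both sides. At the transition state the labelled atoms bear about as much charge, signs aside, as at the reactant end of the path. In every 100 steps computed alike whose labelled atoms bear about as much charge, signs aside, at the transition state, acetonitrile in the conductor-like model lowers the barrier in 46, raises it in 18 and leaves it about the same in 36: this step belongs to the 18 with the higher barrier; in SMD acetonitrile raises this step's barrier.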